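`[CH:7]#[N+:6][O-:9].CC[C:3](C(C)(C)C)=[O:2]`

Start with the drawing. C3 is a carbonyl carbon. It carries an ethyl group and a tert-butyl group. O2 is its oxygen, joined by a double bond. In the other partner, C7 carries one hydrogen and is joined to N6 by a triple bond. N6 has a formal plus charge. O9 sits on N6 and has a formal minus charge. So C7 and O9 are the two ends of a chain of three atoms. C3 and O2 are the two ends of the carbonyl group. Here is the step as drawn: `[CH:7]#[N+:6][O-:9].CC[C:3](C(C)(C)C)=[O:2]>>CC[C@@:3]1(C(C)(C)C)[O:9][N:6]=[CH:7][O:2]1`. As drawn, from left to right, this step is a 1,3-dipolar cycloaddition of a nitrile oxide to a carbonyl group.

Now I count what must change. Two bonds form: C7-O2 and O9-C3. O2-C3 drops to a single bond. C7-N6 drops to a double bond. The drawn product holds a ring of five atoms. Going round it, I meet C3, O9, N6, C7 and O2. C3 now carries the ethyl group, the tert-butyl group and both oxygens. C7 keeps its hydrogen. The drawn product carries no formal charges.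

That settles the drawing. I need energies and bond orders next, so I fix the terms. The level is B3LYP-D3(BJ)/def2-SVP in the gas phase, the energies are given in electronic energy and a barrier is counted from the complex of the two partners, unless something else is named. Bond orders are Wiberg bond orders in the IAO basis.

I follow the path from the reactant end. I watch C7 against O2, and O9 against C3. 26% into the stretch of the path in which the bonds change, the electronic energy at B3LYP-D3(BJ)/def2-SVP in the gas phase stands at 18.3 kcal/mol above the complex of the two partners; C7-O2 is 2.04 Å long (bond order 0.21), O9-C3 is 2.32 Å long (0.17).

Where does the transition state lie? The transition state lies at 36% of the stretch of the path in which the bonds change.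

By bond order, how early or late is it? The two forming bonds have made 30% of their change in bond order at the transition state, on average: by that measure (under 40% early, over 60% late) it is early; where it lies on the way, in per cent of the stretch, is another measure.

How high is the barrier? The calculation gives a 19.6 kcal/mol barrier at B3LYP-D3(BJ)/def2-SVP in the gas phase, in electronic energy, above the complex of the two partners. Beside it stands a 20.3 kcal/mol barrier at ωB97M-V/def2-TZVP//B3LYP-D3(BJ)/def2-SVP in the gas phase, in electronic energy, above the complex of the two partners. Along the path the bonds change in one stage.

I go on along the path and read C7-O2 and O9-C3 once more. 96% into the stretch of the path in which the bonds change, the electronic energy at B3LYP-D3(BJ)/def2-SVP in the gas phase stands at 18.2 kcal/mol below the complex of the two partners; C7-O2 is 1.37 Å long (bond order 1.03), O9-C3 is 1.62 Å long (0.82). The path goes on beyond the point at 96% of that stretch: the energy there is still 6.8 kcal/mol above the minimum at the product end of the path. In the calculation the step has a -25.0 kcal/mol reaction energy at B3LYP-D3(BJ)/def2-SVP in the gas phase, in electronic energy, between the minima at the two ends of the path. With the geometries unchanged, a better level, ωB97M-V/def2-TZVP, gives this step a reaction energy of -33.4 kcal/mol.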